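The drawing shows what surrounds the reacting atoms: `c1cc([N+]([O-])=O)ccc1/C=C/c1c(OC)cc([c:1]c1OC[CH:5]=[CH2:2])/C=C/c1ccc(OC)c(c1)OC>>C1[CH:5][CH2:2][c:1]2c(c(c(OC)cc2/C=C/c2cc(OC)c(cc2)OC)/C=C/c2ccc([N+](=O)[O-])cc2)O1`. C1 is a ring carbon with an open valence. One neighbouring ring carbon bears the allyl ether oxygen, and the other bears the dimethoxyphenyl vinyl group. The allyl chain runs from that oxygen through a methylene group to C5 and on to the terminal carbon C2. The new bond C2-C1 forms, and C2-C5 becomes single. In kind, the step is an attack of an aryl radical on an allyl group that makes a six-membered ring.

The forecaster reasoned that an aryl radical would be very reactive. It expected a strongly exothermic closure with an early transition state and a long forming bond. The forecaster expected the short tether to shorten that bond slightly. It also expected the tether to make the barrier higher than for an intermolecular addition. The forecaster reasoned that the tether would have to bring C2 over the radical lobe. It thought the alkene would have to twist to face that lobe.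

Now the transition state. The optimised structure shows a C2-C1 length of 2.28 Å in the transition state. The forecast of 2.32 Å for C2-C1 proved 0.04 Å too long. Beside it stands C2-C1 at 1.51 Å at the path's product end. The alkene bond appears as C2-C5 at 1.32 Å at the start of the path, C2-C5 at 1.35 Å at the saddle point and C2-C5 at 1.49 Å in the path's last minimum.

How high is the climb? Counting starts at the minimum at the start of the path, in gas-phase electronic energy. The neural network potential OrbMol v2 gave both energies and geometries. For this closure the calculation gives a barrier that comes to 8.0 kcal/mol. The blind forecast of 8.0 kcal/mol for the barrier proved right to the printed digit. The step comes with a reaction energy that comes to -34.5 kcal/mol from start to end of the path. The path started from one starting conformer. The potential mimics ωB97M-V with def2-TZVPD.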